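The question is how high the barrier of this step stands, and how far that number depends on the way it is quoted.

In `Fc1cccc([N:7]=[N+:3]=[N-:6])c1.N#C[C:2](C#N)=[CH2:1]>>N#C[C:2]1(C#N)[N:6]=[N:3][N:7](c2cccc(F)c2)[CH2:1]1`, C2 carries two cyano groups, C1 is an unsubstituted methylene end, and N7 carries the fluorophenyl ring, with the fluorine meta to the azide group. N6 is the terminal nitrogen of that group, and N3 stands between N6 and N7. N7-C1 and N6-C2 are the new bonds. The product holds a five-membered ring.

The step drawn here, read from left to right, is a 1,3-dipolar cycloaddition of an azide to an alkene.

The forecaster reasoned that negative charge would build on C2 and that the two cyano groups would stabilise it. The forecaster expected these groups to bring the barrier down. The forecaster judged that the meta fluorine would raise the barrier only slightly. The forecaster reasoned that pi bonds would give way to two new sigma bonds, so the step should release energy. It argued that the azide would lose stabilisation, which should temper the release.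

For the numbers, here the level is ωB97M-V/def2-TZVP//B3LYP-D3(BJ)/def2-SVP in the gas phase, energies are told in electronic energy and a barrier is measured from the separated molecules, save where something else is named. The calculation gives a 15.9 kcal/mol barrier above the separated molecules, in electronic energy at ωB97M-V/def2-TZVP//B3LYP-D3(BJ)/def2-SVP in the gas phase. The blind forecast of 17.0 kcal/mol for the barrier in electronic energy above the separated molecules at ωB97M-V/def2-TZVP//B3LYP-D3(BJ)/def2-SVP in the gas phase lies 1.1 kcal/mol over the calculated value and counts as a hit.

Now the level of theory: one set of structures, the saddle point and the minima on both sides as optimised at B3LYP-D3(BJ)/def2-SVP, gives a barrier in electronic energy above the separated molecules in the gas phase of 11.0 kcal/mol at B3LYP-D3(BJ)/def2-SVP, 13.7 kcal/mol at M06-2X/6-31G(d), 15.2 kcal/mol at ωB97X-D/6-311+G(d,p), 17.7 kcal/mol at ωB97X-D/def2-TZVP and 15.9 kcal/mol at ωB97M-V/def2-TZVP. Three of these values can also be read as shifts. First, set against B3LYP-D3(BJ)/def2-SVP, M06-2X/6-31G(d)//B3LYP-D3(BJ)/def2-SVP raises the barrier, counted from the separated molecules, by 2.7 kcal/mol; both barriers are in electronic energy in the gas phase. Second, set against B3LYP-D3(BJ)/def2-SVP, ωB97X-D/6-311+G(d,p)//B3LYP-D3(BJ)/def2-SVP raises the barrier, counted from the separated molecules, by 4.2 kcal/mol; both barriers are in electronic energy in the gas phase. Third, set against B3LYP-D3(BJ)/def2-SVP, ωB97X-D/def2-TZVP//B3LYP-D3(BJ)/def2-SVP raises the barrier, counted from the separated molecules, by 6.7 kcal/mol; both barriers are in electronic energy in the gas phase.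

The medium can be changed as well. Two continuum models of acetonitrile come first: going from the gas phase to a conductor-like polarizable continuum model of acetonitrile at B3LYP-D3(BJ)/def2-SVP, in electronic energy, lowers the barrier, counted from the separated molecules, by 2.0 kcal/mol. Likewise, going from the gas phase to the SMD (solvation model based on density) continuum model of acetonitrile at B3LYP-D3(BJ)/def2-SVP, in electronic energy, lowers the barrier, counted from the separated molecules, by 3.2 kcal/mol. For toluene, going from the gas phase to the SMD (solvation model based on density) continuum model of toluene at B3LYP-D3(BJ)/def2-SVP, in electronic energy, lowers the barrier, counted from the separated molecules, by 1.8 kcal/mol.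

The last question is where the step leads. This path has a reaction energy of -15.5 kcal/mol between the minima at the two ends of the path, in electronic energy at ωB97M-V/def2-TZVP//B3LYP-D3(BJ)/def2-SVP in the gas phase. The same path shows a reaction energy of -10.1 kcal/mol between the minima at the two ends of the path, in electronic energy at B3LYP-D3(BJ)/def2-SVP in the gas phase. The two sides have a reaction energy of -20.4 kcal/mol between the separate, relaxed molecules of the two sides, in electronic energy at ωB97M-V/def2-TZVP//B3LYP-D3(BJ)/def2-SVP in the gas phase. The blind forecast of -25.0 kcal/mol for the reaction energy in electronic energy between the separate, relaxed molecules of the two sides at ωB97M-V/def2-TZVP//B3LYP-D3(BJ)/def2-SVP in the gas phase lies 4.6 kcal/mol under the calculated value.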